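Take this step: `C/[CH:6]=[CH:7]\O.N[CH:2]=[O:5]>>C[CH:6]1[O:5][CH:2](N)[CH:7]1O`. The bonds that change in this step: a carbon-carbon bond forms, a carbon-oxygen bond forms, a carbon-carbon double bond becomes a single bond and a carbon-oxygen double bond becomes a single bond; the members of its class, steps that start from two molecules, drawn from a public data set and recomputed here, share this pattern. The class takes in which changing bonds share an atom and leaves out all else in a structure; in size the members go up to 10 non-hydrogen atoms.

C7-C2 and C6-O5 are the two bonds you have to make. What do you have to give up for them? C7-C6 drops to a single bond, and C2-O5 drops to a single bond. Now look at the two molecules that carry these atoms. One is an enol, a chain of three carbons with its double bond between C7 and C6. What sits on those two carbons? C7 carries the hydroxyl group and one hydrogen, C6 the methyl group and one hydrogen, and you see the methyl and hydroxyl groups drawn cis across C7-C6. The other molecule is formamide. Its carbon, C2, carries an amino group and one hydrogen and is double-bonded to O5, which bears nothing further. And the product? What is new in it is a four-membered ring of three carbons and one oxygen: O5 links C2 and C6, C2 bears the amino group, C6 the methyl group, and C7 the hydroxyl group.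

Both barriers are electronic energies in the gas phase, counted from the separated molecules, on geometries from B3LYP-D3(BJ)/def2-SVP. At M06-2X/def2-TZVP this step's barrier is 62.9 kcal/mol, at ωB97M-V/def2-TZVP 61.8 kcal/mol: a move by -1.1 kcal/mol. The 193 steps of its class computed alike show -1.5 kcal/mol in the median for that change, eight of ten between -2.3 kcal/mol and -0.9 kcal/mol: this step lies inside that span. The barrier at ωB97M-V/def2-TZVP of a next step computed alike is estimated by its barrier at M06-2X/def2-TZVP with the class's median added, give or take 0.8 kcal/mol: in the class itself that held for eight of ten or more of the steps. Taken as it is, this step's barrier at M06-2X/def2-TZVP misses the one at ωB97M-V/def2-TZVP by 1.1 kcal/mol; with the median added the sum reads 61.4 kcal/mol and misses by 0.4 kcal/mol: within the allowance. This step is itself among the 193 steps counted.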